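The step `C=[CH:8][NH:6][C:1](=O)[NH:2]N>>C=[CH:8][NH:2]N.O=[C:1]=[NH:6]` has to make N2-C8 and to break N6-C8 and N2-C1: what is its barrier, where does that barrier stand among steps of its class, and what allowance serves for a next step? Sorted by what happens to the bonds, this step stands with steps that start from one molecule, from a public data set, recomputed alike, in which likewise a carbon-nitrogen bond forms, two carbon-nitrogen bonds break and a carbon-nitrogen single bond becomes a double bond. The sorting looks at the changing bonds and at which of them share an atom, at nothing beyond in the molecule; the members hold up to 10 non-hydrogen atoms.

The reactant `C=[CH:8][NH:6][C:1](=O)[NH:2]N` is a single open-chain molecule built around the carbonyl carbon C1, which bears a doubly bonded oxygen and the two nitrogens N2 and N6. N6 carries one hydrogen and links C1 to C8. C8 is the inner carbon of a vinyl group: it bears one hydrogen and is joined by a carbon-carbon double bond to a terminal methylene. N2 carries one hydrogen and a terminal amino group, attached through a nitrogen-nitrogen single bond. At the saddle point N2, C1, N6 and C8 form a ring of four atoms. N6-C1 rises to a double bond. One molecule formed is `C=[CH:8][NH:2]N`, whose new bond is N2-C8: N2 now bears the vinyl group, its hydrogen and the amino group. The other is `[NH:6]=[C:1]=O`, in which C1 stands between the oxygen and N6 with a double bond to each, and N6 bears one hydrogen.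

Electronic energies in the gas phase, barriers from the minimum at the reactant end of the path; both levels on geometries from B3LYP-D3(BJ)/def2-SVP. The barrier of this step: 66.0 kcal/mol at M06-2X/def2-TZVP; 64.3 kcal/mol at ωB97M-V/def2-TZVP; the move, -1.7 kcal/mol. Over 162 steps of the class, computed alike, that change has a median of -1.2 kcal/mol; its middle eight tenths run from -1.9 kcal/mol to -0.5 kcal/mol: this step lies inside that span. With the median of the class added, the barrier at M06-2X/def2-TZVP met the one at ωB97M-V/def2-TZVP within 0.7 kcal/mol in eight of ten or more of the counted steps; the same sum and allowance serve for a next step computed alike. For this step the sum of 66.0 kcal/mol and the median is 64.8 kcal/mol; the barrier at ωB97M-V/def2-TZVP is 64.3 kcal/mol, 0.5 kcal/mol away, within the allowance; without the median the distance is 1.7 kcal/mol. This step is itself among the 162 steps counted.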